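`Brc1ccc([C@@H:6]([CH3:2])[O:3][CH:7]=[O:4])cc1`

A: Start with the groups on the reacting atoms. C6 bears the para-bromophenyl ring, the methyl carbon C2 and the oxygen O3. O3 is joined to the formyl carbon C7, and C7 bears the carbonyl oxygen O4. H2 is one of the hydrogens on C2.

B: Write the step out.

A: `Brc1ccc([C@@H:6]([CH3:2])[O:3][CH:7]=[O:4])cc1>>Brc1ccc([CH:6]=[CH2:2])cc1.[O:3]=[CH:7][OH:4]`

A: As drawn, from left to right, this step is an ester pyrolysis (syn elimination of an acid from a carboxylic or carbonic ester).

B: Which bonds must change as drawn?

A: H2-O4 forms, while H2-C2 and C6-O3 break. C2-C6 rises to a double bond, O3-C7 rises to a double bond, and C7-O4 drops to a single bond. The reacting atoms form a ring of six atoms at the transition state.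

B: What would one expect from the structures alone?

A: The forecaster reasoned that positive charge at C6 would drive the loss of O3, and that this charge would build only once H2 had begun to leave C2. The forecaster concluded that H2-C2 would change before C6-O3. It expected a central transition state, since the hydrogen transfer and the stretch of C6-O3 should both have come some way by then. The forecaster concluded that the path would run in one stage through a single transition state.

B: And the height of the barrier?

A: The forecaster argued that the secondary position at C6 would lower the barrier against a primary alkyl formate. It assumed that the functional would err low on such a barrier.

B: Fix the terms before we go to the path.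

A: Energies are given in electronic energy at B3LYP-D3(BJ)/def2-SVP in the gas phase, unless something else is named, and a barrier is counted from the minimum at the reactant end of the path. By bond order is meant the Wiberg bond order in the IAO basis, by charge the IAO charge.

B: Take C6-O3 and H2-C2 on the way up: where do they stand?

A: 22% into the stretch of the path in which the bonds change, the electronic energy at B3LYP-D3(BJ)/def2-SVP in the gas phase stands at 25.0 kcal/mol above the minimum at the reactant end of the path; H2-O4 is 1.87 Å long (bond order 0.04), H2-C2 is 1.09 Å long (0.88), C6-O3 is 1.83 Å long (0.67).

B: Where does the transition state lie?

A: The transition state lies at 66% of the stretch of the path in which the bonds change. The blind forecast that the transition state would be central holds: judged by how far the bond changes have come at the transition state, 51% on average (under 40% early, over 60% late), the transition state is central; the per cent of the stretch says where it lies on the way, which is another measure.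

B: How do H2-C2 and C6-O3 compare at that saddle point?

A: At the transition state, H2-C2 is less advanced than C6-O3. H2-C2 is half changed at 68% of the stretch of the path in which the bonds change, and C6-O3 is half changed at 52% of that stretch. The blind forecast that H2-C2 would change before C6-O3 along the path has the numbers leaning against it: they put C6-O3 ahead, though not by enough on every measure for a firm call.

B: How high is the saddle point?

A: The calculation gives a barrier of 46.7 kcal/mol in electronic energy above the minimum at the reactant end of the path at ωB97M-V/def2-TZVP//B3LYP-D3(BJ)/def2-SVP in the gas phase. Beside it stands a barrier of 40.7 kcal/mol in electronic energy above the minimum at the reactant end of the path at B3LYP-D3(BJ)/def2-SVP in the gas phase. The blind forecast of 40.0 kcal/mol for the barrier in electronic energy above the minimum at the reactant end of the path at B3LYP-D3(BJ)/def2-SVP in the gas phase came out 0.7 kcal/mol too low, which counts as a hit.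

B: And the shape of the profile?

A: The blind forecast that the path would run in one stage holds: the path has a single stage.

B: Beyond the saddle point, what has become of H2-O4 and H2-C2?

A: 96% into the stretch of the path in which the bonds change, the electronic energy at B3LYP-D3(BJ)/def2-SVP in the gas phase stands at 21.8 kcal/mol above the minimum at the reactant end of the path; H2-O4 is 0.99 Å long (bond order 0.74), H2-C2 is 1.77 Å long (0.09), C6-O3 is 2.34 Å long (0.04). The point at 96% of that stretch is not the path's end: its energy stands 13.1 kcal/mol above the minimum at the product end of the path. The step carries an 8.7 kcal/mol reaction energy in electronic energy between the minima at the two ends of the path at B3LYP-D3(BJ)/def2-SVP in the gas phase.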